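`[CH:4]#[CH:8].[H]/N=[CH:3]\[NH:6]C(=O)O`

Let us start with the ring of four atoms at the saddle point: C3, C4, C8 and N6. All the bonds that change run around it. On the board we have the alkyne `[CH:4]#[CH:8]` and its partner `[H]/N=[CH:3]\[NH:6]C(=O)O`, in which C3 carries the imine nitrogen on one side and N6, the nitrogen that bears the carboxylic acid group, on the other. The product is `[H]/N=[CH:3]\[CH:4]=[CH:8]/[NH:6]C(=O)O`. Reading around the ring, C3-C4 forms and N6-C8 forms. N6-C3 breaks. C8-C4, drawn as a triple bond in the alkyne, drops to a double bond. In effect the two alkyne carbons are inserted between C3 and N6, and an open chain comes out.

The saddle point and the minima on both sides of it are optimised at B3LYP-D3(BJ)/def2-SVP, and we keep these structures throughout. That leaves us with our questions. How high is the climb to this four-atom arrangement? And what do the other levels give for the same climb, taken as single points?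

Before any number goes on the board we fix our convention: energies are given in electronic energy at B3LYP-D3(BJ)/def2-SVP in the gas phase, unless something else is named, and a barrier is counted from the separated molecules.

At the level of the geometries, we write down a barrier in electronic energy above the separated molecules at B3LYP-D3(BJ)/def2-SVP in the gas phase that comes to 58.6 kcal/mol. Next, the single points. Leaving the basis set as it is, we get a barrier in electronic energy above the separated molecules at B3LYP/def2-SVP//B3LYP-D3(BJ)/def2-SVP in the gas phase that comes to 63.7 kcal/mol. Then we turn to the remaining level, where the calculation yields a barrier in electronic energy above the separated molecules at ωB97M-V/def2-TZVP//B3LYP-D3(BJ)/def2-SVP in the gas phase that comes to 62.1 kcal/mol.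

Now the differences, in the same order. For the one, set against B3LYP-D3(BJ)/def2-SVP, B3LYP/def2-SVP//B3LYP-D3(BJ)/def2-SVP raises the barrier, counted from the separated molecules, by 5.2 kcal/mol, both in electronic energy in the gas phase. For the other, set against B3LYP-D3(BJ)/def2-SVP, ωB97M-V/def2-TZVP//B3LYP-D3(BJ)/def2-SVP raises the barrier, counted from the separated molecules, by 3.5 kcal/mol, both in electronic energy in the gas phase.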